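Read as drawn, `O=[N+]([O-])/[CH:7]=[CH:5]/[CH:1]=[CH2:8].Fc1c(F)c(F)c(C[CH:2]=[O:9])c(F)c1F>>O=[N+]([O-])[C@H:7]1[CH:5]=[CH:1][CH2:8][O:9][C@H:2]1Cc1c(F)c(F)c(F)c(F)c1F` joins a diene with a nitro group on its end carbon C7 to an aldehyde whose carbonyl carbon C2 bears a methylene with a pentafluorophenyl ring. The second reaction, `C/[CH:7]=[CH:5]/[CH:1]=[CH2:8].Fc1c(F)c(F)c(C[CH:2]=[O:9])c(F)c1F>>C[C@H:7]1[CH:5]=[CH:1][CH2:8][O:9][C@H:2]1Cc1c(F)c(F)c(F)c(F)c1F`, uses the same aldehyde and has a methyl group on C7 in place of the nitro group. The varied group therefore stands directly on a reacting atom. C7-C2 forms at that substituted end, and C8-O9 forms at the unsubstituted end. C2-O9 drops to a single bond, as do C7-C5 and C1-C8, while C5-C1 rises to a double bond. The reacting atoms form a ring of six atoms at the transition state, which is endo in both members.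

The forecaster reasoned that the methyl member would meet a mismatched transition state with C8 tied to the oxygen. It expected the methyl group to offer mild help at most. It reasoned that a nitro group would make C8 the electrophilic end of the diene. It expected the oxygen lone pair to begin adding at C8 while the nitro group stabilised charge developing at C7. It argued that such a polar transition state would lower the barrier in the gas phase. The forecaster concluded that the nitro member would have the lower barrier, and it also guessed a size for the gap.

The setting, unless another is named: electronic energy, ωB97M-V/def2-TZVP//B3LYP-D3(BJ)/def2-SVP, the gas phase, with a barrier measured from the separated molecules. Across the two barriers, the blind forecast that the nitro member would have the lower barrier holds: the barrier in electronic energy above the separated molecules at ωB97M-V/def2-TZVP//B3LYP-D3(BJ)/def2-SVP in the gas phase for the methyl member, 24.0 kcal/mol, is higher than that for the nitro member, 21.6 kcal/mol. In the calculation, the barrier in electronic energy above the separated molecules at ωB97M-V/def2-TZVP//B3LYP-D3(BJ)/def2-SVP in the gas phase of the nitro member lies 2.4 kcal/mol below that of the methyl member. The blind forecast of 3.0 kcal/mol for the gap by which the nitro member would lie below the other, both barriers taken in electronic energy above the separated molecules at ωB97M-V/def2-TZVP//B3LYP-D3(BJ)/def2-SVP in the gas phase, came out 0.6 kcal/mol too large, which counts as a hit.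

The two transition states come next. Charges are IAO charges and bond orders are Wiberg bond orders in the IAO basis, at B3LYP-D3(BJ)/def2-SVP. The group sits on C7, and the first bond to ask about is the one that closes there, C7-C2, with C8-O9 as its partner. At the transition state of the nitro member, C8-O9 and C7-C2 are about equally far along. Across both members, the two members are about the same in the mean share of their change in bond order that the two forming bonds have made and the charge on C7, all at the transition state. The transition state is central in both members. On how evenly the bonds change, the synchronicity at the transition state of the nitro member, 0.97, is larger than that at the transition state of the methyl member, 0.89.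

The carbonyl atoms are two of the reacting atoms, and the calculation sets them side by side. For the carbon, the charge on C2 at the transition state of the methyl member, 0.16 e, is more negative than that at the transition state of the nitro member, 0.19 e. For the oxygen, the charge on O9 at the transition state of the methyl member, -0.44 e, is more negative than that at the transition state of the nitro member, -0.41 e. The unsubstituted diene end has C8 with a charge of -0.12 e at the transition state of the methyl member, and the other member has C8 with a charge of -0.10 e at the transition state of the nitro member.

Now the far end of the step, the ring products. There, the reaction energy in electronic energy between the separate, relaxed molecules of the two sides at ωB97M-V/def2-TZVP//B3LYP-D3(BJ)/def2-SVP in the gas phase for the methyl member, -27.2 kcal/mol, and that for the nitro member, -26.6 kcal/mol, are about the same. A second pair of barriers closes the comparison: the barrier in electronic energy above the separated molecules at B3LYP-D3(BJ)/def2-SVP in the gas phase for the methyl member, 17.1 kcal/mol, is higher than that for the nitro member, 14.7 kcal/mol.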